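`CC(=O)[CH:6]=[N+:7]=[N-:2].COC(=O)C[C:9]#[C:4]C`

C6 of the diazo compound bears a hydrogen and an acetyl group; N7 carries the formal positive charge and the terminal nitrogen N2 the formal negative charge. In the alkyne, C4 bears a methyl group and C9 bears a methylene group carrying the methyl ester. The step as drawn is `CC(=O)[CH:6]=[N+:7]=[N-:2].COC(=O)C[C:9]#[C:4]C>>COC(=O)C[C:9]1=[C:4](C)[C@H:6](C(C)=O)[N:7]=[N:2]1`. The step drawn here, read from left to right, is a 1,3-dipolar cycloaddition of a diazo compound to an alkyne.

Two bonds form, C6-C4 and N2-C9, and they close a five-membered ring in the product, made up of C4, C9, N2, N7 and C6. C6 keeps its hydrogen and acetyl group, and C4 keeps its methyl group. C6-N7 drops to a single bond. C4-C9, a triple bond in the alkyne, is drawn as a double bond in the product.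

The saddle point and the minima on both sides were optimised at B3LYP-D3(BJ)/def2-SVP in the gas phase. At that saddle point the reacting atoms form a ring of five atoms, and the carbonyl group on C6 is s-trans, its oxygen on the side of its bond to C6 away from the double bond C6-N7. Every other level is a single point on those same structures. What does each of these levels do to the barrier of this one saddle point? How high is the barrier at each, and what is the reaction energy? In what follows, unless something else is named, an energy here is an electronic energy at B3LYP-D3(BJ)/def2-SVP in the gas phase, and a barrier is counted from the separated molecules.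

The shifts are taken one level at a time. The first level to consider keeps the basis set of the geometry's own level. Going from B3LYP-D3(BJ)/def2-SVP to B3LYP/def2-SVP//B3LYP-D3(BJ)/def2-SVP, in electronic energy in the gas phase, raises the barrier, counted from the separated molecules, by 9.4 kcal/mol. The second keeps the functional of the geometry's own level and exchanges the basis set. Going from B3LYP-D3(BJ)/def2-SVP to B3LYP-D3(BJ)/6-31G(d)//B3LYP-D3(BJ)/def2-SVP, in electronic energy in the gas phase, lowers the barrier, counted from the separated molecules, by 1.2 kcal/mol. The three remaining levels each bring another density functional and another basis set. For the first of these, going from B3LYP-D3(BJ)/def2-SVP to M06-2X/6-311+G(d,p)//B3LYP-D3(BJ)/def2-SVP, in electronic energy in the gas phase, raises the barrier, counted from the separated molecules, by 4.5 kcal/mol. For the second, going from B3LYP-D3(BJ)/def2-SVP to PBE0-D3(BJ)/def2-TZVP//B3LYP-D3(BJ)/def2-SVP, in electronic energy in the gas phase, raises the barrier, counted from the separated molecules, by 3.4 kcal/mol. For the third, going from B3LYP-D3(BJ)/def2-SVP to ωB97X-D/def2-TZVP//B3LYP-D3(BJ)/def2-SVP, in electronic energy in the gas phase, raises the barrier, counted from the separated molecules, by 8.4 kcal/mol.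

Now the barriers themselves, in the same order of levels. All of these shifts start from a barrier of 12.4 kcal/mol at B3LYP-D3(BJ)/def2-SVP in the gas phase, in electronic energy, above the separated molecules. The first of the other levels gives a barrier of 21.8 kcal/mol at B3LYP/def2-SVP//B3LYP-D3(BJ)/def2-SVP in the gas phase, in electronic energy, above the separated molecules. The exchanged basis set gives a barrier of 11.2 kcal/mol at B3LYP-D3(BJ)/6-31G(d)//B3LYP-D3(BJ)/def2-SVP in the gas phase, in electronic energy, above the separated molecules. Of the three remaining levels, the first gives a barrier of 16.9 kcal/mol at M06-2X/6-311+G(d,p)//B3LYP-D3(BJ)/def2-SVP in the gas phase, in electronic energy, above the separated molecules. The second gives a barrier of 15.8 kcal/mol at PBE0-D3(BJ)/def2-TZVP//B3LYP-D3(BJ)/def2-SVP in the gas phase, in electronic energy, above the separated molecules. The third gives a barrier of 20.8 kcal/mol at ωB97X-D/def2-TZVP//B3LYP-D3(BJ)/def2-SVP in the gas phase, in electronic energy, above the separated molecules.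

The same order of levels serves for the reaction energies. The geometry's own level has a reaction energy of -49.3 kcal/mol at B3LYP-D3(BJ)/def2-SVP in the gas phase, in electronic energy, between the separate, relaxed molecules of the two sides. The next two levels give a reaction energy of -40.1 kcal/mol at B3LYP/def2-SVP//B3LYP-D3(BJ)/def2-SVP in the gas phase, in electronic energy, between the separate, relaxed molecules of the two sides and a reaction energy of -52.3 kcal/mol at B3LYP-D3(BJ)/6-31G(d)//B3LYP-D3(BJ)/def2-SVP in the gas phase, in electronic energy, between the separate, relaxed molecules of the two sides. The three remaining levels give a reaction energy of -49.2 kcal/mol at M06-2X/6-311+G(d,p)//B3LYP-D3(BJ)/def2-SVP in the gas phase, in electronic energy, between the separate, relaxed molecules of the two sides, a reaction energy of -52.8 kcal/mol at PBE0-D3(BJ)/def2-TZVP//B3LYP-D3(BJ)/def2-SVP in the gas phase, in electronic energy, between the separate, relaxed molecules of the two sides and a reaction energy of -49.4 kcal/mol at ωB97X-D/def2-TZVP//B3LYP-D3(BJ)/def2-SVP in the gas phase, in electronic energy, between the separate, relaxed molecules of the two sides.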